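`N#CC1CC[C:8](=[O+:5][O-:7])CC1`

Let me work through this one a step at a time. The reacting carbon, C8, is a member of a six-membered carbon ring, and its two ring neighbours are plain methylene groups. O5 is double-bonded to C8 and carries a formal positive charge. O7 is bonded to O5 and carries a formal negative charge. The cyano group stands on the ring carbon opposite C8, away from the reacting atoms.

Here is the step as drawn: `N#CC1CC[C:8](=[O+:5][O-:7])CC1>>N#CC1CC[C:8]2(CC1)[O:5][O:7]2`.

As drawn, from left to right, this step is a closure of a carbonyl oxide to a dioxirane.

I compare the two sides. C8-O7 forms. C8-O5 drops to a single bond. C8, O5 and O7 end up as a three-membered ring, and C8 belongs to both rings.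

The saddle point and the minima on both sides come from one optimisation, at B3LYP-D3(BJ)/def2-SVP. Every other level is a single point on those structures. I have two open questions. How high is the barrier at each level? How large is the reaction energy at each?

What follows is electronic energy at B3LYP-D3(BJ)/def2-SVP in the gas phase, with each barrier counted from the reactant at its lowest located minimum, wherever nothing else is named. I begin with the level of the geometry. The step has a barrier that comes to 22.2 kcal/mol in electronic energy above the reactant at its lowest located minimum at B3LYP-D3(BJ)/def2-SVP in the gas phase. The calculation finds a -22.6 kcal/mol reaction energy in electronic energy between the reactant and the product, each at its lowest located minimum at B3LYP-D3(BJ)/def2-SVP in the gas phase.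

Now I change the basis set alone and go to B3LYP-D3(BJ)/def2-TZVP. The step has a barrier that comes to 21.0 kcal/mol in electronic energy above the reactant at its lowest located minimum at B3LYP-D3(BJ)/def2-TZVP//B3LYP-D3(BJ)/def2-SVP in the gas phase. Beside it stands a -20.5 kcal/mol reaction energy in electronic energy between the reactant and the product, each at its lowest located minimum at B3LYP-D3(BJ)/def2-TZVP//B3LYP-D3(BJ)/def2-SVP in the gas phase. Going from B3LYP-D3(BJ)/def2-SVP to B3LYP-D3(BJ)/def2-TZVP//B3LYP-D3(BJ)/def2-SVP, in electronic energy in the gas phase, lowers the barrier, counted from the reactant at its lowest located minimum, by 1.2 kcal/mol.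

Next I return to the original basis set and change the functional, which gives PBE0-D3(BJ)/def2-SVP. Here I read a barrier that comes to 23.6 kcal/mol in electronic energy above the reactant at its lowest located minimum at PBE0-D3(BJ)/def2-SVP//B3LYP-D3(BJ)/def2-SVP in the gas phase. With it comes a -25.7 kcal/mol reaction energy in electronic energy between the reactant and the product, each at its lowest located minimum at PBE0-D3(BJ)/def2-SVP//B3LYP-D3(BJ)/def2-SVP in the gas phase. Going from B3LYP-D3(BJ)/def2-SVP to PBE0-D3(BJ)/def2-SVP//B3LYP-D3(BJ)/def2-SVP, in electronic energy in the gas phase, raises the barrier, counted from the reactant at its lowest located minimum, by 1.4 kcal/mol.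

Two levels remain, and they share a basis set. I take B3LYP/6-31G(d) now. This step has a barrier that comes to 21.0 kcal/mol in electronic energy above the reactant at its lowest located minimum at B3LYP/6-31G(d)//B3LYP-D3(BJ)/def2-SVP in the gas phase. Its partner is a -22.7 kcal/mol reaction energy in electronic energy between the reactant and the product, each at its lowest located minimum at B3LYP/6-31G(d)//B3LYP-D3(BJ)/def2-SVP in the gas phase. Going from B3LYP-D3(BJ)/def2-SVP to B3LYP/6-31G(d)//B3LYP-D3(BJ)/def2-SVP, in electronic energy in the gas phase, lowers the barrier, counted from the reactant at its lowest located minimum, by 1.2 kcal/mol.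

One level remains. I read a barrier that comes to 22.1 kcal/mol in electronic energy above the reactant at its lowest located minimum at M06-2X/6-31G(d)//B3LYP-D3(BJ)/def2-SVP in the gas phase. Next to that stands a -31.6 kcal/mol reaction energy in electronic energy between the reactant and the product, each at its lowest located minimum at M06-2X/6-31G(d)//B3LYP-D3(BJ)/def2-SVP in the gas phase. Going from B3LYP-D3(BJ)/def2-SVP to M06-2X/6-31G(d)//B3LYP-D3(BJ)/def2-SVP, in electronic energy in the gas phase, moves the barrier, counted from the reactant at its lowest located minimum, by 0.1 kcal/mol: the two values count as about the same.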